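A: The forecaster could see the structures, the bonds that change, the level and the medium, while every computed number stayed hidden from it.

B: What does the drawing hold?

A: The drawing is `CC(C)[C@:7]1(C(F)(F)F)[CH2:5][C:3](=O)[O:4]1>>CC(C)[C:7](C(F)(F)F)=[CH2:5].O=[C:3]=[O:4]`

B: Name the step before we read it.

A: The step drawn here, read from left to right, is a loss of carbon dioxide from a beta-lactone ([2+2] cycloreversion to an alkene).

B: Then read the atoms for me.

A: The lactone ring has four members. C7 bears an isopropyl group and a trifluoromethyl group, and it is bonded to C5 and to O4. C5 is a methylene carbon bonded to C3, and C3 carries the carbonyl oxygen and closes the ring through O4. On the right of the arrow, C5-C3 and C7-O4 have broken, while C5-C7 and O4-C3 are drawn as double bonds.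

B: What did the forecaster make of those two breaking bonds?

A: The forecaster reasoned that C7-O4, as the weaker and more polar bond, would stretch further than C5-C3. It expected partial positive character on C7 and negative character on the departing fragment.

B: And the two groups on C7?

A: The isopropyl group should help by donating. The forecaster argued that the strongly withdrawing trifluoromethyl group would push the barrier up, since C7 would have to carry the positive character. The same group should also make the bond breaking less lopsided.

B: Where did that leave the saddle point?

A: The forecaster pictured C7-O4 as clearly broken in character and C5-C3 as stretched less. The oxygen bond should look somewhat product-like and the carbon bond reactant-like, and the forecaster concluded that the transition state would be central.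

B: Now the calculation. On what footing do its energies stand?

A: The level is ωB97X-D/def2-TZVP//B3LYP-D3(BJ)/def2-SVP in the gas phase and the energies are given in free energy (harmonic, 1 M), unless something else is named; a barrier is counted from the minimum at the reactant end of the path.

B: What kind of path does it trace?

A: The path has a single stage. The crossing of the pass carries a single imaginary frequency of 825i cm-1.

B: How high is the climb, level by level?

A: The barrier in free energy (harmonic, 1 M) above the minimum at the reactant end of the path in the gas phase, always with the saddle point and the minima on both sides as optimised at B3LYP-D3(BJ)/def2-SVP, comes to 36.1 kcal/mol at B3LYP-D3(BJ)/def2-SVP, 33.2 kcal/mol at B3LYP-D3(BJ)/def2-TZVP, 42.2 kcal/mol at M06-2X/6-311+G(d,p), 40.5 kcal/mol at ωB97X-D/6-311+G(d,p) and 40.8 kcal/mol at ωB97X-D/def2-TZVP. The blind forecast of 42.0 kcal/mol for the barrier in free energy (harmonic, 1 M) above the minimum at the reactant end of the path at ωB97X-D/def2-TZVP//B3LYP-D3(BJ)/def2-SVP in the gas phase lies 1.2 kcal/mol over the calculated value and counts as a hit.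

B: And between the two ends of the path?

A: The calculation gives a -17.7 kcal/mol reaction energy in free energy (harmonic, 1 M) between the minima at the two ends of the path at ωB97X-D/def2-TZVP//B3LYP-D3(BJ)/def2-SVP in the gas phase.

B: Take the geometry bond by bond. Start with the carbon-carbon bond of the ring.

A: The optimised structures have C5-C3 measuring 1.53 Å at the reactant end of the path and C5-C3 measuring 1.80 Å at the transition state. The forecast of 1.90 Å for C5-C3 is 0.10 Å longer than the calculated value and counts as a hit.

B: And the carbon-oxygen bond of the ring?

A: Here the optimised geometries carry C7-O4 measuring 1.46 Å at the reactant end of the path and C7-O4 measuring 2.14 Å at the transition state. The forecast of 2.05 Å for C7-O4 is 0.09 Å shorter than the calculated value and counts as a hit.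

B: Lengths tell one part of the story. What do the electrons say about the four bonds on the list?

A: The charges are IAO charges and the bond orders are of Wiberg's kind, in the IAO basis, at B3LYP-D3(BJ)/def2-SVP. For the two breaking bonds, the bond order of C5-C3 at the transition state, 0.54, is larger than that of C7-O4, 0.20. Beside them stand a C5-C7 bond order of 1.27 at the transition state and an O4-C3 bond order of 1.47.

B: How is the motion across the pass shared between the two breaking bonds?

A: C5-C3 makes up 73% of the stretching of the two breaking bonds in the imaginary mode, and C7-O4 makes up 27% of the stretching of the two breaking bonds in the imaginary mode.

B: How far has each of them come?

A: C5-C3 has covered 43% of the way to its product bond order at the transition state, and C7-O4 has covered 78% of the way to its product bond order. C7-O4 is further along than C5-C3 at the transition state. The two breaking bonds have made 61% of their change in bond order on average at the transition state, with a synchronicity of 0.72 at the transition state.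

B: That leaves the look of the saddle point as a whole.

A: The blind forecast that the transition state would be central does not hold: the saddle point is late.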